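The bonds to make and break carry their atom labels in `C[C:3](=O)[OH:6].C=[C:1]=[CH:2]C>>C=[C:1]([OH:6])[CH:2](C)[C:3](C)=O`. The class of this step gathers steps that start from two molecules, drawn from a public data set and recomputed alike, in each of which, as here, a carbon-carbon bond forms, a carbon-oxygen bond forms, a carbon-oxygen bond breaks and a carbon-carbon double bond becomes a single bond. Membership goes by the changing bonds and by which of them share an atom, not by what else the molecules bear; the largest member has 10 non-hydrogen atoms.

C3-C2 and O6-C1 are the two bonds to make, and C3-O6, the single carbon-oxygen bond of the carboxyl group, is the one to break. Of the two double bonds at C1, it is C2-C1 that drops to a single bond. The molecule that supplies C3 and O6 is acetic acid: C3 is its carboxyl carbon, bearing a methyl group and a carbonyl oxygen, and O6 is its hydroxyl oxygen, bearing a hydrogen. The partner is methylallene. C1 is its central allene carbon, double-bonded to a methylene end on one side and to C2 on the other, and C2 bears a hydrogen and a methyl group. Each molecule brings four non-hydrogen atoms, and neither has a ring as drawn. At the saddle point, C1, C2, C3 and O6 form a ring of four atoms. The product is an enol: C1 now bears the hydroxyl group of O6 beside its double bond to the methylene end, and C2 now bears the acetyl group of C3 beside its hydrogen and methyl group.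

On geometries from B3LYP-D3(BJ)/def2-SVP throughout: electronic energies in the gas phase, with barriers from the separated molecules. +4.4 kcal/mol: by so much this step's barrier moves from B3LYP-D3(BJ)/def2-SVP, 53.1 kcal/mol, to ωB97M-V/def2-TZVP, 57.5 kcal/mol. Its class, 179 steps computed alike, has a median of +5.3 kcal/mol for that change, with eight of ten from +2.7 kcal/mol to +9.2 kcal/mol: this step lies inside that span. Add the class's median to a barrier at B3LYP-D3(BJ)/def2-SVP: in eight of ten or more of these steps the sum lay within 3.9 kcal/mol of the barrier at ωB97M-V/def2-TZVP; on a next step of the class allow for as much. Left as it stands, this step's 53.1 kcal/mol at B3LYP-D3(BJ)/def2-SVP lies 4.4 kcal/mol from its barrier at ωB97M-V/def2-TZVP; once the median is added the distance is 0.9 kcal/mol (the sum: 58.4 kcal/mol): within the allowance. This step is one of the 179 steps counted.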